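Look at what sits on the reacting atoms before you think about anything else. Take the molecule `C[N+:6](=[CH2:4])[N-:5]C(=O)C(F)(F)F`. Its methylene end, C4, is double-bonded to N6, and N6 carries a methyl group and a formal positive charge. Next to it stands N5, with a formal negative charge and the trifluoroacetyl group. Now take the alkyne `c1coc([C:8]#[CH:9])n1`. Its terminal carbon, C9, bears a hydrogen, and C8 bears the oxazole ring, attached through the ring carbon that lies between oxygen and nitrogen.

How can these two join? C4 and N5 must each find a carbon of the triple bond, and there are two ways to do that. On the path named substituted carbon at carbon, `C[N+:6](=[CH2:4])[N-:5]C(=O)C(F)(F)F.c1coc([C:8]#[CH:9])n1>>C[N:6]1[CH2:4][C:8](c2ncco2)=[CH:9][N:5]1C(=O)C(F)(F)F`, C4-C8 and N5-C9 form, giving `CN1CC(c2ncco2)=CN1C(=O)C(F)(F)F`. On the path named substituted carbon at nitrogen, `C[N+:6](=[CH2:4])[N-:5]C(=O)C(F)(F)F.c1coc([C:8]#[CH:9])n1>>C[N:6]1[CH2:4][CH:9]=[C:8](c2ncco2)[N:5]1C(=O)C(F)(F)F`, C4-C9 and N5-C8 form, giving `C[N:6]1[CH2:4][CH:9]=[C:8](c2ncco2)[N:5]1C(=O)C(F)(F)F`. On either path C4-N6 drops to a single bond and C8-C9 drops from a triple to a double bond. Each product holds a five-membered ring. The names tell you what the oxazole-bearing carbon joins: a carbon or a nitrogen.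

Which path would you back from the drawing alone? The forecaster reasoned, mistakenly, that the occupied orbital of the molecule with the trifluoroacetyl group would have its large coefficient on C4; in an azomethine imine like this one, the larger coefficient is on the end nitrogen, N5. It reasoned that the lone pair of N5 would be drained into the carbonyl. The forecaster expected a large coefficient on C9 in the empty orbital of the alkyne. The forecaster reasoned that matching C4 with C9 would leave N5 to close onto C8. It thought that the oxazole ring would stabilise a partial negative charge building up on C8. The forecaster argued that the trifluoroacetyl group on N5 would be an obstacle for an incoming substituted carbon. The forecaster judged that the electronic preference it had inferred would outweigh this cost. The forecaster expected that the substituted carbon at nitrogen path would have the lower barrier and guessed the size of the gap.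

The level is ωB97M-V/def2-TZVP//B3LYP-D3(BJ)/def2-SVP in the gas phase, the energies are given in electronic energy and a barrier is counted from the separated molecules, unless something else is named. On the barriers themselves, the blind forecast that the substituted carbon at nitrogen path would have the lower barrier does not hold: the barrier in electronic energy above the separated molecules at ωB97M-V/def2-TZVP//B3LYP-D3(BJ)/def2-SVP in the gas phase on the substituted carbon at carbon path, 7.3 kcal/mol, is lower than that on the substituted carbon at nitrogen path, 12.3 kcal/mol. The blind forecast of 2.0 kcal/mol for the gap by which the substituted carbon at nitrogen path would lie below the other, both barriers taken in electronic energy above the separated molecules at ωB97M-V/def2-TZVP//B3LYP-D3(BJ)/def2-SVP in the gas phase, came out 7.0 kcal/mol too large.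

Now walk along each path to its transition state, and keep your eye on the two forming bonds. Bond orders are Wiberg bond orders in the IAO basis, at B3LYP-D3(BJ)/def2-SVP. Start with the path that joins C4 to C8. Its optimised saddle point has 2.25 Å for C4-C8 and 2.25 Å for N5-C9 at the transition state of the substituted carbon at carbon path. C4-C8 and N5-C9 are about equally far along at the transition state of the substituted carbon at carbon path, with a synchronicity of 0.91 at the transition state of the substituted carbon at carbon path. Now the path that joins C4 to C9. Here the optimised structure shows 2.08 Å for C4-C9 and 2.63 Å for N5-C8 at the transition state of the substituted carbon at nitrogen path. C4-C9 is further along than N5-C8 at the transition state of the substituted carbon at nitrogen path, with a synchronicity of 0.52 at the transition state of the substituted carbon at nitrogen path.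

Where does that leave the two paths? The substituted carbon at carbon path is favoured over the substituted carbon at nitrogen path, of the paths computed, and the barrier in electronic energy above the separated molecules at ωB97M-V/def2-TZVP//B3LYP-D3(BJ)/def2-SVP in the gas phase of the substituted carbon at nitrogen path lies 5.0 kcal/mol above that of the substituted carbon at carbon path.

What sets the two transition states apart? Ask about their position on the path, to begin with. The transition state is early in both paths. How far have the forming bonds come on average? The mean share of their change in bond order that the two forming bonds have made at the transition state of the substituted carbon at carbon path, 25%, and that at the transition state of the substituted carbon at nitrogen path, 25%, are about the same. And how evenly do they share the work? The synchronicity at the transition state of the substituted carbon at carbon path, 0.91, is larger than that at the transition state of the substituted carbon at nitrogen path, 0.52.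

Two more comparisons are worth your attention. What about the products? The reaction energy in electronic energy between the separate, relaxed molecules of the two sides at ωB97M-V/def2-TZVP//B3LYP-D3(BJ)/def2-SVP in the gas phase on the substituted carbon at carbon path, -64.6 kcal/mol, is lower than that on the substituted carbon at nitrogen path, -60.9 kcal/mol. And at the level used for the geometries, the barrier in electronic energy above the separated molecules at B3LYP-D3(BJ)/def2-SVP in the gas phase on the substituted carbon at nitrogen path, 4.4 kcal/mol, is higher than that on the substituted carbon at carbon path, 1.5 kcal/mol.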